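Let us start where the forecaster started, with the two drawings side by side. The forecaster thought of the step as the cumulated carbon-carbon double bond slipping into the carbon-oxygen single bond of the acid. We write the reaction on the board as `O=[C:2]=[CH2:5].O=[CH:9][OH:1]>>O=[C:2]([OH:1])[CH2:5][CH:9]=O`, and we fix the names: partner A is `O=[CH:9][OH:1]`, which bears O1 and C9, and partner B is `[CH2:5]=[C:2]=O`, which bears C2 and C5.

What the drawings alone tell us is quickly said. C5-C9 forms and C2-O1 forms. C9-O1 breaks. The hydrogen on O1 is still on O1 in the product `O=[CH:9][CH2:5][C:2](=O)[OH:1]`. The four reacting atoms O1, C2, C5 and C9 make a ring of four atoms at the transition state.

Now the forecaster's line of thought on the height of the climb. The forecaster reasoned that a four-membered ring of reacting atoms is an unfavourable way for a single bond to add across a double bond. It reasoned that the migrating group is a formyl carbon and not a hydrogen, so that no round orbital would bridge the two ends. The forecaster held that the polarity of the cumulated partner should help somewhat, with its central carbon expected to welcome oxygen and its methylene end expected to attack the formyl carbon. The forecaster concluded that cutting a strong carbon-oxygen single bond through a tight ring should still be costly, and it expected a barrier above those of ordinary polar additions to such a cumulated system.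

Then the geometry. The forecaster judged that the reaction should release energy, so that the transition state would not lie near the product side. It expected the breaking carbon-oxygen bond to be stretched yet still intact, and it expected the new carbon-carbon bond to be still long. The forecaster guessed a central transition state.

So much for the view from the drawings; we turn to the calculation, geometry before energy. The saddle point that the calculation gives has C5-C9 at 1.99 Å and C2-O1 at 1.78 Å and C9-O1 at 1.63 Å at the transition state. For scale we put the end points of the path beside it: the calculation gives C9-O1 at 1.33 Å at the reactant end of the path, and it gives C5-C9 at 1.50 Å at the product end of the path and C2-O1 at 1.33 Å. The vibration that carries the system over the top appears as a single imaginary frequency of 580i cm-1.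

How far has each bond come at that point? A word on the bookkeeping: the charges are IAO charges and the bond orders are of Wiberg's kind, in the IAO basis, at B3LYP-D3(BJ)/def2-SVP. On that scale C5-C9 stands at 46% of its change in bond order at the transition state, and C9-O1 stands at 47% of its change in bond order. For the third bond, C2-O1 stands at 40% of its change in bond order. Over the whole set, the three forming and breaking bonds have made 45% of their change in bond order on average, and the calculation assigns a synchronicity of 0.95 at the transition state. As for the course of the path, the path has a single stage.

What does the climb cost? The convention comes in here: the level is ωB97M-V/def2-TZVP//B3LYP-D3(BJ)/def2-SVP in the gas phase and the energies are given in electronic energy, unless something else is named; a barrier is counted from the separated molecules. The calculation gives a 43.5 kcal/mol barrier in electronic energy above the separated molecules at ωB97M-V/def2-TZVP//B3LYP-D3(BJ)/def2-SVP in the gas phase. We can also ask where the cost sits, partner by partner, at the level of the geometry: the 33.3 kcal/mol of electronic energy to distort partner A, the 21.8 kcal/mol of electronic energy to distort partner B and the electronic interaction energy of -15.5 kcal/mol between them add up to the barrier of 39.6 kcal/mol in electronic energy above the separated molecules at B3LYP-D3(BJ)/def2-SVP in the gas phase.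

Now we go down the board, guess by guess. On the height: the blind forecast of 48.0 kcal/mol for the barrier in electronic energy above the separated molecules at ωB97M-V/def2-TZVP//B3LYP-D3(BJ)/def2-SVP in the gas phase came out 4.5 kcal/mol too high. On the new carbon-carbon bond: the blind forecast of 2.15 Å for C5-C9 at the transition state came out 0.16 Å too long. On the breaking carbon-oxygen bond: the forecast of 1.85 Å for C9-O1 came out 0.22 Å too long. On the place of the saddle point along the path: the blind forecast that the transition state would be central holds: this is a central transition state.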